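The reaction as drawn, `C[C:1](=[CH2:3])[C:9](C#N)=[N+:5]=[N-:7]>>C[C:1]1=[C:9](C#N)[N:5]=[N:7][CH2:3]1`, puts a methyl group on C1 and a cyano group on C9, and these are the only substituents on the chain of reacting atoms. C3 is a methylene end with two hydrogens, and N5 and N7 are bare nitrogen atoms. As drawn, from left to right, this step is a 1,5-electrocyclisation of a vinyldiazo compound to a 3H-pyrazole. The reactant `[CH2:3]=[C:1](C)[C:9](C#N)=[N+:5]=[N-:7]` is an open chain that runs C3, C1, C9, N5, N7. At one end stands a carbon-carbon double bond between C3 and C1, with the methylene group at its outer end and the carbon bearing the methyl group at its inner end. A single bond links C1 to C9, the diazo carbon, which also holds the cyano group. From C9 the chain runs on through the diazo unit, whose inner nitrogen N5 has a formal positive charge and whose outer nitrogen N7 has a formal negative charge. The two ends of the chain are C3 and N7, and these are the atoms that become bonded. The product `C[C:1]1=[C:9](C#N)[N:5]=[N:7][CH2:3]1` carries no formal charge. It has a five-membered ring. Going round that ring, C1 is joined to C9, C9 to N5, N5 to N7, N7 to C3, and C3 back to C1. The new bond is C3-N7, which closes the ring, and it is the one bond that forms. No bond breaks as drawn. C3-C1 drops to a single bond and C1-C9 rises to a double bond, so the carbon-carbon double bond has moved along the chain. The bond from the diazo carbon to its inner nitrogen is drawn double in the reactant and single in the product, while N5-N7 is drawn double on both sides of the arrow. The methyl group stays on C1 and the cyano group stays on C9, and each now stands on a carbon of the ring double bond. C3, with its two hydrogens, becomes the one saturated ring carbon, set between N7 and C1. How far a bond has come means the share that it has made of its change in Wiberg bond order between the path's two ends; energies are electronic, at B3LYP-D3(BJ)/def2-SVP, in the gas phase, counted from the minimum at the reactant end of the path. 24.1 kcal/mol is the barrier, -8.2 kcal/mol the reaction energy. The saddle point has C3-N7 at 2.19 Å (bond order 0.44). The 81 steps of its class, computed alike, have a median of 41% for how far the forming bond has come at the saddle point, and eight of ten lie between 38% and 43%; here it is 40%: this step lies inside that span. Halved at the median of their reaction energies, -4.2 kcal/mol, these steps show a median of 39% at the saddle points of the half with the lower reaction energies and of 42% in the other half: in this class the bonds have come less far at the saddle points of the steps with the lower reaction energies; this step is of the half with the lower reaction energies. Beside two other classes computed alike, from the most downhill on, each with its median reaction energy and the median of how far the bonds have come at its saddle points: a [4+2] cycloaddition of an alpha-oxoketene with an alkyne to a 4H-pyran-4-one, 292 steps: -58.4 kcal/mol, 24%; a four-electron ring opening of a 2H-oxete, 237 steps: -27.4 kcal/mol, 49%; this step's class, 81 steps: -4.2 kcal/mol, 41%. Eight of ten or more of the steps of this step's class keep within 3 points of its median; allow for as much on a next step of the class; less far the lower that next step's reaction energy. At the more reliable ωB97M-V/def2-TZVP the median reaction energy for this step's class would be about -11 kcal/mol in place of -4.2 kcal/mol.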